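Two molecules meet in each member, and one of them is common to both: `C/[N+:4]([CH2-:8])=[CH:5]\C`. In it N4 carries a methyl group and the formal positive charge. N4 sits between C5, which bears a methyl group of its own and one hydrogen, and C8, a bare methylene end with the formal negative charge. The other molecule is a terminal alkyne, `c1cc(C[C:1]#[CH:7])co1` in the 3-furyl member and `COCC[C:1]#[CH:7]` in the methoxymethyl member. In both, C7 carries one hydrogen and C1 carries a methylene group.

Which bonds change? The reaction as drawn for the 3-furyl member is `C/[N+:4]([CH2-:8])=[CH:5]\C.c1cc(C[C:1]#[CH:7])co1>>C[N:4]1[CH2:8][CH:7]=[C:1](Cc2ccoc2)[C@H:5]1C`. C5-C1 forms, C8-C7 forms, C1-C7 drops from a triple to a double bond, and C5-N4 drops to a single bond. The product holds a ring of five atoms: N4, C8, C7, C1 and C5.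

Where does the change sit? The methylene on C1 stands in both members, and the difference begins at the atom beyond it. That methylene bears a 3-furyl group in one member and a methoxymethyl group in the other.

What should this do to the barrier? The forecaster reasoned that neither group would be conjugated with the triple bond. It expected neither to act strongly through the saturated spacer, and it expected neither to sit close enough to hinder the approach. The forecaster thought that a weak contact might separate them, with the furan ring folding back over the approaching partner for a little dispersion stabilization. The two barriers were expected to come out about the same, with a slight offset in favour of the 3-furyl member.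

Unless the sentence names something else, read every energy as electronic energy at ωB97M-V/def2-TZVP on geometries from B3LYP-D3(BJ)/def2-SVP in the gas phase and every barrier as measured from the separated molecules. The blind forecast that the two barriers would come out about the same does not hold: the barrier in electronic energy above the separated molecules at ωB97M-V/def2-TZVP//B3LYP-D3(BJ)/def2-SVP in the gas phase for the 3-furyl member, -2.6 kcal/mol, is lower than that for the methoxymethyl member, -1.4 kcal/mol. On the size of the gap, the blind forecast of 0.5 kcal/mol for the gap between the two barriers in electronic energy above the separated molecules at ωB97M-V/def2-TZVP//B3LYP-D3(BJ)/def2-SVP in the gas phase came out 0.7 kcal/mol too small.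

What does the one change do, member against member? In the calculation, the barrier in electronic energy above the separated molecules at ωB97M-V/def2-TZVP//B3LYP-D3(BJ)/def2-SVP in the gas phase of the 3-furyl member lies 1.2 kcal/mol below that of the methoxymethyl member.

How do the two transition states look? Charges are IAO charges and bond orders are Wiberg bond orders in the IAO basis, at B3LYP-D3(BJ)/def2-SVP. The transition state is early in both members.

The varied group stands beyond C1. The bond to ask about is C5-C1, and beside it C8-C7 at the terminal carbon. Member by member, at the transition state of the 3-furyl member, C8-C7 and C5-C1 are about equally far along, and C8-C7 and C5-C1 are about equally far along at the transition state of the methoxymethyl member.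

What of the four carbons that gain the new bonds? Set side by side, the two members are about the same in the mean share of their change in bond order that the two forming bonds have made, the charge on C5, the charge on C8, the charge on C1, the charge on C7 and the synchronicity, all at the transition state.

Where does the step end? The drawn products are `C[C@@H]1C(Cc2ccoc2)=CCN1C` for the 3-furyl member and `COCCC1=CCN(C)[C@H]1C` for the methoxymethyl member. For the two of them, the reaction energy in electronic energy between the separate, relaxed molecules of the two sides at ωB97M-V/def2-TZVP//B3LYP-D3(BJ)/def2-SVP in the gas phase for the methoxymethyl member, -91.6 kcal/mol, is higher than that for the 3-furyl member, -93.5 kcal/mol.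

A last comparison returns to the barriers: the barrier in electronic energy above the separated molecules at B3LYP-D3(BJ)/def2-SVP in the gas phase for the methoxymethyl member, -3.5 kcal/mol, is higher than that for the 3-furyl member, -5.1 kcal/mol.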